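`C[S@:4](=[O:1])[CH2:9][CH2:7]CCl`

Start with the reacting atoms. S4 in `C[S@:4](=[O:1])[CH2:9][CH2:7]CCl` carries a methyl group, the doubly bonded oxygen O1 and the methylene carbon C9, and the drawing fixes its configuration. C9 has two hydrogens and links S4 to C7. C7 is a methylene carbon as well: it has H7, a second hydrogen and a chloromethyl group. The chlorine therefore stands on an unlabelled carbon attached to C7, and the chain from sulfur to chlorine runs through three carbons. The molecule is neutral as drawn, with no ring and no formal charge.

The step as drawn: `C[S@:4](=[O:1])[CH2:9][CH2:7]CCl>>C[S:4][OH:1].ClC[CH:7]=[CH2:9]`. As drawn, from left to right, this step is a sulfoxide syn elimination.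

One molecule goes in and two leave. O1 is the atom that takes up the hydrogen: the new H7-O1 bond forms, and H7-C7 breaks. At the other end of the reacting stretch, C9-S4 breaks, and this separates the sulfur fragment from the carbon chain. C7-C9 rises to a double bond. The methyl group on S4 and the chloromethyl group on C7 keep their bonds throughout the step.

New in `C[S:4][OH:1]`, methanesulfenic acid: O1 now bears the former H7, S4 bears the methyl group and O1, and the sulfur-oxygen bond is drawn single. S4 carries no configuration mark there. New in `[CH2:9]=[CH:7]CCl`, allyl chloride: the terminal methylene C9 is doubly bonded to C7, which now bears one hydrogen and the chloromethyl group.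

Barriers from the reactant at its lowest located minimum, in electronic energy, in the gas phase, on geometries optimised at B3LYP-D3(BJ)/def2-SVP. At B3LYP/def2-SVP this step's barrier is 23.7 kcal/mol, at B3LYP-D3(BJ)/def2-SVP 24.4 kcal/mol: a move by +0.7 kcal/mol. Its class, 35 steps computed alike, has a median of +0.7 kcal/mol for that change, with eight of ten from -0.3 kcal/mol to +1.2 kcal/mol: this step lies inside that span. The barrier at B3LYP/def2-SVP with the class's median added came within 1.0 kcal/mol of the barrier at B3LYP-D3(BJ)/def2-SVP in eight of ten or more of these steps: allow for as much on a next step of the class. For this step too the sum came within the allowance: 24.4 kcal/mol, 0.0 kcal/mol from its barrier at B3LYP-D3(BJ)/def2-SVP; without the median added the miss is 0.7 kcal/mol; this step is itself among the 35 steps counted. On the same geometries the more reliable ωB97M-V/def2-TZVP gives this step a barrier of 35.8 kcal/mol.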